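`C/[N:2]=[N+:6](\C)[N-:1]C(=O)C(F)(F)F.CO/[CH:8]=[CH:7]/C>>CO[C@@H:8]1[N:2](C)[N:6](C)[N:1](C(=O)C(F)(F)F)[C@H:7]1C`

`C/[N:2]=[N+:6](\C)[N-:1]C(=O)C(F)(F)F.C/[CH:7]=[CH:8]/OC(F)(F)F>>C[N:2]1[N:6](C)[N:1](C(=O)C(F)(F)F)[C@H:7](C)[C@H:8]1OC(F)(F)F`

Taken from left to right as drawn, each of the two reactions is a 1,3-dipolar cycloaddition of an azimine to an alkene.

Same in both: the azimine on the left-hand side, a chain N2-N6-N1 with a methyl group on N2, a methyl group on N6 and a trifluoroacetyl group on N1. As drawn, N2 is doubly bonded to N6, N6 carries the formal plus charge and N1 the formal minus charge. Its partner in the methoxy member is an alkene with C7 doubly bonded to C8, a methyl group on C7 and a methoxy group on C8. In the trifluoromethoxy member the partner has that methyl group on C7 and a trifluoromethoxy group on C8.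

Right-hand side of each reaction: one uncharged molecule with a ring of five atoms, N2, N6, N1, C7 and C8. For both members, N2-C8 forms and N1-C7 forms. N2-N6 drops to a single bond, and C8-C7 drops to a single bond. Gone on the right: the second bond in each of those two pairs, and the formal charges on N6 and N1.

The one changed group is the one on C8. Its oxygen is bonded directly to C8 on both sides, so the group sits on an atom whose bonds change: an alkene carbon on the left, and on the right the ring carbon bonded to N2 and C7. The carbon beyond that oxygen bears three hydrogens in the methoxy member and three fluorines in the trifluoromethoxy member.

One definition serves both members: right-hand side less left-hand side, taken between the separate, relaxed molecules of the two sides; what is compared throughout is the electronic reaction energy in the gas phase; the four numbers rest on the structures optimised at B3LYP-D3(BJ)/def2-SVP; a difference of 1.0 kcal/mol or less is too close to call; above that, the lower reaction energy is the more negative or less positive one.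

The methoxy member's reaction energy at B3LYP-D3(BJ)/def2-SVP amounts to -45.6 kcal/mol, the trifluoromethoxy member's to -50.2 kcal/mol; the difference comes to 4.6 kcal/mol, and the lower value belongs to the trifluoromethoxy member.

For the reaction energy at B3LYP-D3(BJ)/def2-TZVP the calculation returns -34.1 kcal/mol for the methoxy member and -38.1 kcal/mol for the trifluoromethoxy member; the trifluoromethoxy member's reaction energy is the lower of the two, by 4.0 kcal/mol.

The difference, the trifluoromethoxy member's reaction energy less the methoxy member's, is what a formal exchange would cost or give: the trifluoromethoxy member's reaction forwards together with the methoxy member's backwards.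

As the level changes, the methoxy member's reaction energy shifts by +11.5 kcal/mol, the trifluoromethoxy member's by +12.1 kcal/mol; the difference between the two changes by 0.6 kcal/mol, from -4.6 kcal/mol to -4.0 kcal/mol.

Within the class (300 counted pairs from 222 reactions), by size, reaction energies shift by 10.1 kcal/mol in the median and differences change by 0.6 kcal/mol; eight in ten differences change by no more than 1.4 kcal/mol; 235 pairs can be ranked at B3LYP-D3(BJ)/def2-SVP, and at B3LYP-D3(BJ)/def2-TZVP the ranking is unchanged in 212, reversed in 1 and lost, as too close, in 22; the pairs counted for the class include this pair.

For one more pair from the class, the difference at B3LYP-D3(BJ)/def2-TZVP can be put equal to the one at B3LYP-D3(BJ)/def2-SVP, a rule that is off by 1.4 kcal/mol or less eight times out of ten; the lower member stays the lower in 212 of 235 pairs that can be ranked; a difference changes by 0.6 kcal/mol in the median, a reaction energy on its own shifts by 10.1 kcal/mol: at least twice as much; the counts compare one setting with the other and give no verdict on either level.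

This pair's own difference changes by 0.6 kcal/mol between the two settings, within the rule's 1.4 kcal/mol; at B3LYP-D3(BJ)/def2-SVP as at B3LYP-D3(BJ)/def2-TZVP, the lower reaction energy belongs to the trifluoromethoxy member.

How often such an estimate holds was counted on some computed cases of the class; for further cases it may hold less often.

On the same geometries the more reliable ωB97M-V/def2-TZVP gives reaction energies of -46.9 kcal/mol for the methoxy member and -50.5 kcal/mol for the trifluoromethoxy member.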